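Read from left to right in `C[C:6](C)(C1OCCO1)[C:4](=[O:7])[N-:8][Br:5]>>C[C:6](C)(C1OCCO1)[N:8]=[C:4]=[O:7].[Br-:5]`, the carbonyl carbon C4 carries O7, the anionic nitrogen N8 and the quaternary carbon C6. N8 bears Br5 as well as the negative charge. Two methyl groups and a ring sit on C6. That ring has five members, two of them oxygen atoms, and it stands unchanged on the right-hand side. As drawn, from left to right, this step is a Hofmann rearrangement of an N-haloamide anion to an isocyanate and a halide ion. The drawing asks for one new bond, C6-N8, while C6-C4 and N8-Br5 break. C4-N8 rises to a double bond, and Br5 leaves as the bromide ion.

How high is the saddle point of this step? In which kind of energy is that height given, and from which point is it counted?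

For the discussion that follows, energies are given in electronic energy at ωB97M-V/def2-TZVP//B3LYP-D3(BJ)/ma-def2-SVP (with p functions on hydrogen) in a conductor-like polarizable continuum model of water and a barrier is counted from the reactant at its lowest located minimum, unless something else is named; the geometries were optimised in that medium too. On that footing, the calculation places the saddle point at a barrier of 20.8 kcal/mol at ωB97M-V/def2-TZVP//B3LYP-D3(BJ)/ma-def2-SVP (with p functions on hydrogen) in a conductor-like polarizable continuum model of water, in electronic energy, above the reactant at its lowest located minimum.

Zero-point energy is the vibrational energy that a molecule keeps even in its lowest vibrational state. With this term included, the step has a barrier of 19.2 kcal/mol at ωB97M-V/def2-TZVP//B3LYP-D3(BJ)/ma-def2-SVP (with p functions on hydrogen) in a conductor-like polarizable continuum model of water, in electronic energy with zero-point energy, above the reactant at its lowest located minimum. Enthalpy is the next kind of energy, and here the step shows a barrier of 19.5 kcal/mol at ωB97M-V/def2-TZVP//B3LYP-D3(BJ)/ma-def2-SVP (with p functions on hydrogen) in a conductor-like polarizable continuum model of water, in enthalpy, above the reactant at its lowest located minimum. Free energy comes next, with a barrier of 18.7 kcal/mol at ωB97M-V/def2-TZVP//B3LYP-D3(BJ)/ma-def2-SVP (with p functions on hydrogen) in a conductor-like polarizable continuum model of water, in free energy (harmonic, 1 atm), above the reactant at its lowest located minimum. The treatment of the low modes enters with a barrier of 18.7 kcal/mol at ωB97M-V/def2-TZVP//B3LYP-D3(BJ)/ma-def2-SVP (with p functions on hydrogen) in a conductor-like polarizable continuum model of water, in free energy (low modes after Grimme, 1 atm), above the reactant at its lowest located minimum. The standard state is the remaining choice. With harmonic modes it appears as a barrier of 18.7 kcal/mol at ωB97M-V/def2-TZVP//B3LYP-D3(BJ)/ma-def2-SVP (with p functions on hydrogen) in a conductor-like polarizable continuum model of water, in free energy (harmonic, 1 M), above the reactant at its lowest located minimum, and with the Grimme treatment as a barrier of 18.7 kcal/mol at ωB97M-V/def2-TZVP//B3LYP-D3(BJ)/ma-def2-SVP (with p functions on hydrogen) in a conductor-like polarizable continuum model of water, in free energy (low modes after Grimme, 1 M), above the reactant at its lowest located minimum.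

From where, then, does the count begin? The path has a starting point of its own, and from there the calculation gives a barrier of 20.7 kcal/mol at ωB97M-V/def2-TZVP//B3LYP-D3(BJ)/ma-def2-SVP (with p functions on hydrogen) in a conductor-like polarizable continuum model of water, in electronic energy, above the minimum at the reactant end of the path.

Where does the step lead? The path closes with a -43.4 kcal/mol reaction energy at ωB97M-V/def2-TZVP//B3LYP-D3(BJ)/ma-def2-SVP (with p functions on hydrogen) in a conductor-like polarizable continuum model of water, in electronic energy, between the minima at the two ends of the path. It also carries a -46.3 kcal/mol reaction energy at B3LYP-D3(BJ)/ma-def2-SVP (with p functions on hydrogen) in a conductor-like polarizable continuum model of water, in electronic energy, between the minima at the two ends of the path.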